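`COC(OC)[C:2]1=[CH:8][CH2:5][C:9](=[O:3])[CH2:7]1`

A carbonyl group at C9, flanked by the methylene carbons C5 and C7, and a dimethoxymethyl group on the alkene carbon C2 stand on or next to the reacting atoms: `COC(OC)[C:2]1=[CH:8][CH2:5][C:9](=[O:3])[CH2:7]1>>COC(OC)[C:2]([CH:8]=[CH2:5])=[CH2:7].[C-:9]#[O+:3]`. The step drawn here, read from left to right, is a cheletropic loss of carbon monoxide from a cyclic ketone to a diene. The reactant `COC(OC)[C:2]1=[CH:8][CH2:5][C:9](=[O:3])[CH2:7]1` is a ketone built on a five-membered carbon ring that holds one carbon-carbon double bond. In this ring, C2 is double-bonded to C8, which bears one hydrogen and is bonded to C5, while C7 links C2 to the carbonyl carbon. The central carbon of the dimethoxymethyl group bears one hydrogen and two methoxy groups, and it is bonded to C2. The product side holds two molecules. The diene `[CH2:5]=[CH:8][C:2](=[CH2:7])C(OC)OC` is an open chain of the four carbons C7, C2, C8 and C5, with C5 and C7 as its methylene ends. The other product, `[C-:9]#[O+:3]`, is carbon monoxide, formed from C9 and O3. C5-C9 breaks and C7-C9 breaks, and C9 leaves the ring with O3. No new bond joins two atoms that are apart in the reactant. C5-C8 rises to a double bond, C2-C7 rises to a double bond, C9-O3 rises to a triple bond, and C8-C2 drops to a single bond. Reaction energies are differences between the separate, relaxed molecules of the two sides; the geometries come from B3LYP-D3(BJ)/def2-SVP and stay the same at both levels; all energies are electronic energies in the gas phase. At B3LYP-D3(BJ)/def2-SVP this step's reaction energy is 32.3 kcal/mol; at ωB97M-V/def2-TZVP it is 27.7 kcal/mol; that is a shift of -4.6 kcal/mol. Over 454 counted steps of this class, shifts run from -6.5 kcal/mol to -3.4 kcal/mol in eight cases of ten, with a median of -4.6 kcal/mol; among those counted, this step lies inside that span. For a further step of this class, the class's rule gives its reaction energy at ωB97M-V/def2-TZVP as the one at B3LYP-D3(BJ)/def2-SVP less 4.6 kcal/mol, with a margin of 1.9 kcal/mol (how far the span above reaches from its median); it is the shift's spread that the margin measures: how near either level comes to the true value is another matter. On this step 32.3 kcal/mol less 4.6 kcal/mol gives 27.7 kcal/mol, which is the value computed at ωB97M-V/def2-TZVP to the tenth.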